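At the reactant end of the path stands `C/[N:3]=[N+:4](/[O-:9])[C:5](C)=O`. Here N4 carries a formal positive charge and three neighbours: N3, joined to it by a double bond, the oxide oxygen O9 with its formal negative charge, and the acetyl carbon C5. The product is `C/[N:3]=[N:4]/[O:9][C:5](C)=O`, in which the acetyl group sits on oxygen and both formal charges are gone. Read as drawn, the change is a shift of the acetyl carbon from nitrogen to the neighbouring oxygen. C5-O9 forms. C5-N4 breaks. The three atoms C5, N4 and O9 are the ones that move against each other, and at the transition state the reacting atoms form a ring of three atoms.

Several things are left open by the drawn structures. Where on the path does the energy reach its top, and how high is it? How long are the two bonds to C5 near that top? Do they change one after the other or side by side? Where does the molecule stand in energy when the acetyl group has arrived on O9?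

Two conventions are needed before the path is followed. On energies, unless something else is named, an energy here is an electronic energy at B3LYP-D3(BJ)/def2-SVP in the gas phase, and a barrier is counted from the minimum at the reactant end of the path. On the electronic descriptors, the bond orders are of Wiberg's kind, in the IAO basis and the charges are IAO charges.

The place to look is the acetyl carbon, held between the nitrogen it is leaving and the oxygen it is reaching for. In the calculation, 25% into the stretch of the path in which the bonds change, the electronic energy at B3LYP-D3(BJ)/def2-SVP in the gas phase stands at 20.0 kcal/mol above the minimum at the reactant end of the path; C5-O9 is 1.87 Å long (bond order 0.33), C5-N4 is 1.71 Å long (0.53). The location of the saddle point is then given directly: the transition state lies at 28% of the stretch of the path in which the bonds change. The climb to it comes out as a barrier of 20.5 kcal/mol in electronic energy above the minimum at the reactant end of the path at B3LYP-D3(BJ)/def2-SVP in the gas phase. A single-point energy on the same geometries yields a barrier of 19.2 kcal/mol in electronic energy above the minimum at the reactant end of the path at ωB97M-V/def2-TZVP//B3LYP-D3(BJ)/def2-SVP in the gas phase.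

The question of sequence concerns the same two bonds to C5. Followed through their bond orders, along the path C5-N4 and C5-O9 change together. The midpoints of the two changes can be set beside this: C5-N4 is half changed at 31% of the stretch of the path in which the bonds change, and C5-O9 is half changed at 34% of that stretch. What the calculation shows here is a statement about the path as a whole; it does not rank the two bonds at the saddle point itself, and no such ranking is offered.

What remains is the product end, where the matter of interest is the distance between the acetyl carbon and the nitrogen that once held it, and the energy of the molecule relative to its starting minimum. Close to the end of the bond changes, 99% into the stretch of the path in which the bonds change, the electronic energy at B3LYP-D3(BJ)/def2-SVP in the gas phase stands at 12.2 kcal/mol below the minimum at the reactant end of the path; C5-O9 is 1.41 Å long (bond order 0.91), C5-N4 is 2.27 Å long (0.01).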